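What has to happen to turn the left side of `Cl[C:5]1=[CH:7][CH2:3][CH2:9][CH:1]=[CH:10]1.N#C/[CH:4]=[CH:12]/C#N>>Cl[c:5]1[cH:7][cH:3][cH:9][cH:1][cH:10]1.N#C[CH2:4][CH2:12]C#N` into the right side, and how high is the barrier?

Two bonds have to be made, H3-C4 and H9-C12, and two have to be broken, H3-C3 and C9-H9. The step drawn here, read from left to right, is a transfer of two hydrogens from a dihydroarene to an alkene, drawn as one step.

The dihydroarene `Cl[C:5]1=[CH:7][CH2:3][CH2:9][CH:1]=[CH:10]1` is a six-membered ring of carbons; going round it, you meet C5, C7, C3, C9, C1 and C10. C5 carries the chlorine and no hydrogen. C5-C7 and C1-C10 are drawn as double bonds, and the single bond C10-C5 joins them, so the ring holds a conjugated diene. C3 and C9 are the two methylene carbons of the ring, bonded to each other. H3 is one of the two hydrogens on C3, and H9 is one of the two on C9. Neither of these carbons carries the chlorine: C7 lies between C5 and C3, while C10 and C1 lie between C5 and C9.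

The alkene `N#C/[CH:4]=[CH:12]/C#N` has the double bond C4-C12. C4 and C12 each carry one hydrogen and one cyano group, and the two cyano groups are drawn trans across that double bond.

H3 moves from C3 to C4, and H9 moves from C9 to C12. C4-C12 drops to a single bond. In the ring, C3-C9, C3-C7, C9-C1 and C10-C5 gain double-bond character, while C1-C10 and C5-C7, drawn double in the diene, become bonds of a benzene ring.

The right side holds chlorobenzene, `Cl[c:5]1[cH:7][cH:3][cH:9][cH:1][cH:10]1`, with one hydrogen left on each of C3 and C9, and the dinitrile `N#C[CH2:4][CH2:12]C#N`, in which C4 and C12 are methylene carbons, each still bearing its cyano group.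

Counted from the separated molecules: electronic energies, gas phase, geometries from B3LYP-D3(BJ)/def2-SVP throughout. From B3LYP-D3(BJ)/def2-SVP to B3LYP-D3(BJ)/def2-TZVP this step's barrier goes from 19.6 kcal/mol to 23.1 kcal/mol: by +3.5 kcal/mol. Its class, 33 steps computed alike, has a median of +4.1 kcal/mol for that change, with eight of ten from +3.4 kcal/mol to +4.9 kcal/mol: this step lies inside that span. For a next step of this class computed alike: add the class's median to the barrier at B3LYP-D3(BJ)/def2-SVP and allow for 0.8 kcal/mol: in eight of ten or more of these steps the sum lay that near the barrier at B3LYP-D3(BJ)/def2-TZVP. This step's own sum, 23.7 kcal/mol, misses its barrier at B3LYP-D3(BJ)/def2-TZVP by 0.6 kcal/mol: within the allowance; taken as it is, the barrier at B3LYP-D3(BJ)/def2-SVP misses that at B3LYP-D3(BJ)/def2-TZVP by 3.5 kcal/mol; this step is itself among the 33 steps counted. On the same geometries the more reliable ωB97M-V/def2-TZVP gives this step a barrier of 30.5 kcal/mol.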